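`CC(=O)[CH:8]=[N+:9]=[N-:6].CS(=O)(=O)[C:1](C)=[CH2:3]`

C8 of diazoacetone, `CC(=O)[CH:8]=[N+:9]=[N-:6]`, bears one hydrogen and an acetyl group, attached through its carbonyl carbon. C8 is drawn with a double bond to N9, which carries a formal positive charge, and N9 with a double bond to the terminal N6, which carries a formal negative charge. The partner, `[CH2:3]=[C:1](C)S(C)(=O)=O`, is a sulfone with a terminal alkene: C1 bears a methyl group and a methylsulfonyl group, attached through sulfur, whereas C3 is a methylene end with two hydrogens. With labels on the reacting atoms, the two molecules are `CC(=O)[CH:8]=[N+:9]=[N-:6]` and `CS(=O)(=O)[C:1](C)=[CH2:3]`, and the whole reaction is `CC(=O)[CH:8]=[N+:9]=[N-:6].CS(=O)(=O)[C:1](C)=[CH2:3]>>CC(=O)[C@H:8]1[N:9]=[N:6][CH2:3][C@@:1]1(C)S(C)(=O)=O`. The new bond C8-C1 forms between the carbon of the diazo unit and the substituted alkene carbon. The new bond N6-C3 forms between the terminal nitrogen and the methylene end. Two bonds form and none breaks. C8-N9 drops to a single bond, and C1-C3 drops to a single bond. The product, `CC(=O)[C@H:8]1[N:9]=[N:6][CH2:3][C@@:1]1(C)S(C)(=O)=O`, is a neutral five-membered ring, with its atoms in the sequence C8, N9, N6, C3, C1. Its two neighbouring nitrogens are joined by a double bond, and the formal charges of the starting structure are gone. The acetyl group stays on C8, which keeps its hydrogen and is a stereocentre in the ring. The methyl and methylsulfonyl groups both stay on C1, a ring carbon with no hydrogen and the second stereocentre. The acetyl and methylsulfonyl groups therefore end up on adjacent ring carbons, and C3 remains a methylene group, now lying between N6 and C1.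

55 reactions that we have computed ourselves make up a card of this reaction's class: each, as drawn, a 1,3-dipolar cycloaddition of a diazo compound to an alkene, each with a path that joins its two ends; all of them are computed here along the path that bonds the substituted carbon of the alkene to the carbon end of the dipole, pair a diazo compound with a 1,1-disubstituted alkene, and vary in the group on the diazo carbon and in the second group on the carbon that bears a methyl group. A barrier counts from the separated molecules; all energies are electronic, at ωB97M-V/def2-TZVP//B3LYP-D3(BJ)/def2-SVP in the gas phase. The card's barriers have a median of 18.8 kcal/mol; eight of ten lie between 13.5 kcal/mol and 24.3 kcal/mol. The card's test on itself: each member is left out in turn and given the median of the others; the mean absolute error is 3.3 kcal/mol, and 47% of the estimates lie within two kcal/mol. This reaction's own estimate, made without it, is 19.0 kcal/mol. The barrier from the calculation itself is 18.2 kcal/mol. Among the card's barriers this one lies inside the span that holds eight of ten. The estimate came out 0.8 kcal/mol too high, a miss smaller than the card's mean error of 3.3 kcal/mol. At the saddle point, C8-C1: between 2.23 Å and 2.31 Å in eight of ten of the card's reactions, 2.27 Å by the card's estimate, 2.23 Å in the calculation; N6-C3: between 2.04 Å and 2.27 Å in eight of ten of the card's reactions, 2.13 Å by the card's estimate, 2.08 Å in the calculation. Judged by how far the bond changes have come, the transition state is central.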